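Look first at what sits on the reacting atoms. In `C[C:4]#[N+:6][O-:9]` the carbon C4 carries a methyl group, N6 has a formal positive charge and O9 a formal negative one. In `COC(=O)[C:2]#[C:8]C(F)(F)F` the alkyne carbon C2 bears the methyl ester group and C8 bears the trifluoromethyl group. What has to happen? C4-C2 forms and O9-C8 forms, and that gives the five-membered ring of `COC(=O)[c:2]1[c:4](C)[n:6][o:9][c:8]1C(F)(F)F`, with the ester group and the trifluoromethyl group on neighbouring ring carbons.

How high would you put the climb from the drawings alone? The forecaster reasoned that an alkyne with two withdrawing groups should react more easily than a plain one. It thought that bending two linear partners would cost energy, and that the groups on both alkyne carbons would get in the way of the methyl group and the oxygen. The forecaster mistook C4 for the nucleophilic end, which in a nitrile oxide is the oxygen, and so judged the electronic match less than ideal, since C4 would go to the ester-bearing carbon and not to the one it thought more electrophilic. For the reaction energy the forecaster argued that two new single bonds would be paid for with one pi bond in each partner, and that the heteroaromatic ring should add a further release.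

Now a convention for you: barriers are counted from the separated molecules; unless something else is named they are given in electronic energy, in the gas phase, at ωB97M-V/def2-TZVP//B3LYP-D3(BJ)/def2-SVP. For this saddle point the calculation gives an 8.3 kcal/mol barrier in electronic energy above the separated molecules at ωB97M-V/def2-TZVP//B3LYP-D3(BJ)/def2-SVP in the gas phase. The blind forecast of 12.0 kcal/mol for the barrier in electronic energy above the separated molecules at ωB97M-V/def2-TZVP//B3LYP-D3(BJ)/def2-SVP in the gas phase came out 3.7 kcal/mol too high. Across the whole step you have a -90.6 kcal/mol reaction energy in electronic energy between the separate, relaxed molecules of the two sides at ωB97M-V/def2-TZVP//B3LYP-D3(BJ)/def2-SVP in the gas phase. On that quantity, the blind forecast of -72.0 kcal/mol for the reaction energy in electronic energy between the separate, relaxed molecules of the two sides at ωB97M-V/def2-TZVP//B3LYP-D3(BJ)/def2-SVP in the gas phase came out 18.6 kcal/mol too high.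

From where else can you count? The two partners form a complex on the way in, and from that zero the same saddle point shows a 13.8 kcal/mol barrier in electronic energy above the complex of the two partners at ωB97M-V/def2-TZVP//B3LYP-D3(BJ)/def2-SVP in the gas phase. At the geometry's own level, counted from the complex of the two partners the barrier in electronic energy at B3LYP-D3(BJ)/def2-SVP in the gas phase is 7.7 kcal/mol higher than counted from the separated molecules. Keep basis-set superposition in mind: with a double-zeta basis, partners that sit close use each other's basis functions, so the complex and the saddle point both come out a few kcal/mol too low relative to the separated molecules.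

And what do other levels make of the same geometries? Side by side, on the geometries optimised at B3LYP-D3(BJ)/def2-SVP, the saddle point's and those of the minima on both sides, the barrier in electronic energy above the separated molecules in the gas phase comes to 5.0 kcal/mol at B3LYP-D3(BJ)/def2-SVP, 3.8 kcal/mol at B3LYP-D3(BJ)/6-31G(d), 4.9 kcal/mol at PBE0-D3(BJ)/def2-SVP, 8.4 kcal/mol at ωB97X-D/def2-SVP and 8.3 kcal/mol at ωB97M-V/def2-TZVP. Take the shifts one at a time: in electronic energy in the gas phase, the change from B3LYP-D3(BJ)/def2-SVP to B3LYP-D3(BJ)/6-31G(d)//B3LYP-D3(BJ)/def2-SVP lowers the barrier, counted from the separated molecules, by 1.2 kcal/mol. Next, in electronic energy in the gas phase, the change from B3LYP-D3(BJ)/def2-SVP to PBE0-D3(BJ)/def2-SVP//B3LYP-D3(BJ)/def2-SVP moves the barrier, counted from the separated molecules, by 0.1 kcal/mol, which counts as about the same. Finally, in electronic energy in the gas phase, the change from B3LYP-D3(BJ)/def2-SVP to ωB97X-D/def2-SVP//B3LYP-D3(BJ)/def2-SVP raises the barrier, counted from the separated molecules, by 3.5 kcal/mol.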